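`O=C1CC[N+:2](=[CH2:1])[N-:6]1.C1COC([C:8]#[CH:7])O1`

The bonds to be made are C1-C8 and N6-C7, and the change as drawn is `O=C1CC[N+:2](=[CH2:1])[N-:6]1.C1COC([C:8]#[CH:7])O1>>O=C1CC[N:2]2[CH2:1][C:8](C3OCCO3)=[CH:7][N:6]12`. No bond is drawn as breaking outright. C1-N2 drops to a single bond, and C8-C7, drawn triple on the left, stands as a double bond on the right. As drawn, from left to right, this step is a 1,3-dipolar cycloaddition of an azomethine imine to an alkyne.

The left partner `[CH2:1]=[N+:2]1CCC(=O)[N-:6]1` is a five-membered ring with a carbonyl group and two methylene groups in it. The positive charge is drawn on N2 and the negative charge on N6, which stands beside the carbonyl carbon. N2 and N6 are bonded to each other, and C1 is the methylene end attached to N2. The right partner, the alkyne `[CH:7]#[C:8]C1OCCO1`, carries a five-membered ring with two oxygens. That ring stands on C8, and C7 is the terminal carbon with its one hydrogen.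

C1 has to reach C8 and N6 has to reach C7, so a new ring closes through N2, C1, C8, C7 and N6. In the drawn product neither nitrogen holds a formal charge. N2 has single bonds to C1, N6 and a ring methylene group, and N6 has single bonds to N2, C7 and the carbonyl carbon. The carbonyl group and the ring with two oxygens are drawn alike on both sides. The drawing says which atoms end up joined; the energy along the way takes a calculation.

What follows is electronic energy at B3LYP-D3(BJ)/def2-SVP in the gas phase, with each barrier counted from the complex of the two partners, wherever nothing else is named. By bond order is meant the Wiberg bond order in the IAO basis, by charge the IAO charge.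

Take the atom pairs C1 with C8 and N6 with C7. The point at 1% of the stretch of the path in which the bonds change has an electronic energy at B3LYP-D3(BJ)/def2-SVP in the gas phase of 6.6 kcal/mol above the complex of the two partners, with 2.72 Å for C1-C8 (bond order 0.06), 2.56 Å for N6-C7 (0.06).

Where does the transition state lie? The transition state lies at 38% of the stretch of the path in which the bonds change.

How high does it stand? The climb comes out as a barrier of 13.2 kcal/mol above the complex of the two partners, in electronic energy at B3LYP-D3(BJ)/def2-SVP in the gas phase. Beside it, the second method gives a barrier of 15.3 kcal/mol above the complex of the two partners, in electronic energy at ωB97M-V/def2-TZVP//B3LYP-D3(BJ)/def2-SVP in the gas phase.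

How far have the two forming bonds come at the transition state? At the transition state the two forming bonds stand, on average, at 28% of their change in bond order; under 40% counts as early and over 60% as late, so it is early; the per cent of the stretch measures something else, the place on the way. The path has a single stage.

Read C1-C8 and N6-C7 once more. The point at 99% of the stretch of the path in which the bonds change has an electronic energy at B3LYP-D3(BJ)/def2-SVP in the gas phase of 34.9 kcal/mol below the complex of the two partners, with 1.54 Å for C1-C8 (bond order 0.97), 1.48 Å for N6-C7 (1.02). The path goes on beyond the point at 99% of that stretch: the energy there is still 19.3 kcal/mol above the minimum at the product end of the path. The calculation gives a -54.2 kcal/mol reaction energy between the minima at the two ends of the path, in electronic energy at B3LYP-D3(BJ)/def2-SVP in the gas phase.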